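`CCCC[C@@:4]1([F:6])[N:5]=[N:1]1`

Note to self: read the drawing before any numbers. Everything drawn as changing sits around C4. It carries F6 and a straight butyl chain, and it is bonded to both N5 and N1. N5 and N1 are drawn with a double bond between them. Each of these two nitrogens is bonded to C4 and to its ring partner and to nothing else. The ring in the reactant has three atoms. The chain has four carbons, starts with a methylene next to the ring and ends in a methyl group. C4 carries no hydrogen. No formal charges appear on either side.

The step as drawn is `CCCC[C@@:4]1([F:6])[N:5]=[N:1]1>>CCCC[C:4][F:6].[N:5]#[N:1]`. As drawn, from left to right, this step is a loss of dinitrogen from a diazirine to a carbene.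

The left side has one species, the right side two. Two bonds break, C4-N5 and C4-N1, and the drawing shows no new bond forming. N5-N1 is drawn double on the left and triple on the right, where N5 and N1 stand as a molecule of their own. C4 goes from four drawn bonds to two: F6 and the chain stay on it, and the chain itself is drawn the same on both sides.

Bookkeeping for everything below: unless something else is named, barriers are counted from the minimum at the reactant end of the path and given in electronic energy, in the gas phase, at B3LYP-D3(BJ)/def2-SVP. Also, the bond orders are of Wiberg's kind, in the IAO basis and the charges are IAO charges.

Look at C4-N5 and C4-N1 in the ring. 2% into the stretch of the path in which the bonds change, the electronic energy at B3LYP-D3(BJ)/def2-SVP in the gas phase stands at 16.6 kcal/mol above the minimum at the reactant end of the path; C4-N5 is 1.48 Å long (bond order 0.96), C4-N1 is 1.63 Å long (0.86).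

How high is the climb? It comes out as a barrier of 36.3 kcal/mol above the minimum at the reactant end of the path, in electronic energy at B3LYP-D3(BJ)/def2-SVP in the gas phase. Beside it stands a barrier of 37.1 kcal/mol above the minimum at the reactant end of the path, in electronic energy at ωB97M-V/def2-TZVP//B3LYP-D3(BJ)/def2-SVP in the gas phase.

Where does the transition state lie? The transition state lies at 34% of the stretch of the path in which the bonds change.

What do C4-N5 and C4-N1 look like there? 34% into the stretch of the path in which the bonds change, the electronic energy at B3LYP-D3(BJ)/def2-SVP in the gas phase stands at 36.3 kcal/mol above the minimum at the reactant end of the path; C4-N5 is 1.72 Å long (bond order 0.67), C4-N1 is 2.02 Å long (0.55).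

Early or late, then? Judged by how far the bond changes have come at the transition state, 37% on average (under 40% early, over 60% late), the transition state is early; the per cent of the stretch says where it lies on the way, which is another measure. The path runs in one stage.

Beyond the transition state, C4-N5 and C4-N1 once more. 75% into the stretch of the path in which the bonds change, the electronic energy at B3LYP-D3(BJ)/def2-SVP in the gas phase stands at 23.6 kcal/mol above the minimum at the reactant end of the path; C4-N5 is 2.21 Å long (bond order 0.17), C4-N1 is 2.49 Å long (0.12).

The path goes on beyond the point at 75% of that stretch: the energy there is still 11.4 kcal/mol above the minimum at the product end of the path. The calculation gives a 12.2 kcal/mol reaction energy between the minima at the two ends of the path, in electronic energy at B3LYP-D3(BJ)/def2-SVP in the gas phase.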